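`[CH2:8]=[S+:2][O-:3].C[C:7](C)=[CH:6]C(F)(F)F`

The ring in which the bonds change is made of five reacting atoms at the saddle point, C8, S2, O3, C7 and C6, and the shape there is endo, with the trifluoromethyl group as reference. Reaction as drawn: `[CH2:8]=[S+:2][O-:3].C[C:7](C)=[CH:6]C(F)(F)F>>C[C:7]1(C)[O:3][S:2][CH2:8][C@@H:6]1C(F)(F)F`. The step drawn here, read from left to right, is a 1,3-dipolar cycloaddition of a sulfine (a thiocarbonyl oxide) to an alkene.

Now the partners, for my own later use. The first molecule, `[CH2:8]=[S+:2][O-:3]`, is a three-atom chain: methylene carbon C8 is double-bonded to S2, which has a positive formal charge, and S2 carries O3, which has a negative formal charge. The second, `C[C:7](C)=[CH:6]C(F)(F)F`, is an alkene with a C6-C7 double bond. C7 carries two methyl groups; C6 carries a hydrogen and the trifluoromethyl group.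

Two bonds form: C8-C6 joins the chain's carbon end to the alkene, and O3-C7 joins its oxygen end. C8-S2 drops to a single bond, and C6-C7 drops to a single bond. The product, `C[C:7]1(C)[O:3][S:2][CH2:8][C@@H:6]1C(F)(F)F`, holds both new bonds in one neutral ring: C7 now bears O3 along with its methyl groups, and C6, a stereocentre, bears C8 along with its hydrogen and the trifluoromethyl group.

One level throughout, B3LYP-D3(BJ)/def2-SVP, gas phase, geometries and harmonic frequencies included; in this class two molecules meet at the saddle point; each barrier is taken from the separated molecules. Zero-point energy is what a molecule's vibrations keep at absolute zero; a barrier takes in its change from starting point to saddle point. This step has an electronic barrier of 5.7 kcal/mol; with zero-point energy it stands at 7.2 kcal/mol: a correction of +1.5 kcal/mol. 491 steps of the class are counted: their median correction is +1.5 kcal/mol, and four of five run from +1.3 kcal/mol to +1.8 kcal/mol; this step's correction lies inside that range. A margin of 0.3 kcal/mol around the electronic barrier plus 1.5 kcal/mol took in at least four in five of these steps: keep it for a further step. On this step the rule predicts 7.2 kcal/mol, the calculation finds 7.2 kcal/mol, 0.0 kcal/mol away, inside the margin. Oxidised sulfur needs a larger basis than def2-SVP. B3LYP-D3(BJ)/def2-SVP puts this step's electronic barrier too low: on the same geometries ωB97M-V/def2-TZVP gives 17.0 kcal/mol.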